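`C=CC[N+:5](=[CH2:3])[O-:1].CO[C:8](C)=[CH2:9]`

Which bonds have to be made and broken among O1, C3, N5, C8 and C9 in `C=CC[N+:5](=[CH2:3])[O-:1].CO[C:8](C)=[CH2:9]>>C=CC[N:5]1[CH2:3][CH2:9][C@@:8](C)(OC)[O:1]1`?

As drawn, from left to right, this step is a 1,3-dipolar cycloaddition of a nitrone to an alkene.

On the left stands the nitrone. Its nitrogen, N5, carries an allyl group, a double bond to the methylene carbon C3 and a single bond to O1. N5 has the formal positive charge and O1 the formal negative one. In the alkene partner, C8 bears a methyl group and a methoxy group, and its double bond runs to the terminal methylene carbon C9. The product side is one neutral molecule with no formal charges. Two bonds are new. C3-C9 forms between the two methylene carbons, and O1-C8 forms between the nitrone oxygen and the carbon with the methoxy group. C3-N5 drops to a single bond, and C9-C8 drops to a single bond. The new ring has five atoms, in the order N5, C3, C9, C8, O1, and closes through the bond between O1 and N5. C8 ends up with four different groups, namely O1, C9, methyl and methoxy, and the product is drawn with one definite configuration at that carbon. The transition state is the exo one, with the methyl group as the reference group.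

The comparison is of electronic energies in the gas phase; each reaction energy is taken between the separate, relaxed molecules of the two sides; one set of geometries, optimised at B3LYP-D3(BJ)/def2-SVP, serves both levels. This step's reaction energy reads -35.1 kcal/mol at B3LYP-D3(BJ)/def2-SVP and -27.0 kcal/mol at B3LYP-D3(BJ)/def2-TZVP: the reaction energy shifts by +8.1 kcal/mol. In this class, with 482 steps counted, the shift has its median at +7.3 kcal/mol; +6.2 kcal/mol to +8.4 kcal/mol holds eight of ten; this step, one of those counted, lies inside that span. With a further step of this class in hand, add 7.3 kcal/mol to its reaction energy at B3LYP-D3(BJ)/def2-SVP to estimate the one at B3LYP-D3(BJ)/def2-TZVP, allowing 1.1 kcal/mol (how far that span reaches from its median); such a margin covers the move from one level to the other and says nothing of the error left at the second. This step by the rule: -35.1 kcal/mol plus 7.3 kcal/mol comes to -27.8 kcal/mol; at B3LYP-D3(BJ)/def2-TZVP the calculation gives -27.0 kcal/mol; the difference, 0.8 kcal/mol, is inside the margin. This step's reaction energy is better taken from ωB97M-V/def2-TZVP, which on the same geometries gives -38.7 kcal/mol.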